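`C[S:4][O:7][C:8](C)(C)[C:5]#[C:6]c1ccc(C#N)cc1`

The question is what exchanging the 4-cyanophenyl group on C6 for a pentafluorophenyl group does to the barrier of the rearrangement `C[S:4][O:7][C:8](C)(C)[C:5]#[C:6]c1ccc(C#N)cc1>>C[S@:4](=[O:7])[C:6](c1ccc(C#N)cc1)=[C:5]=[C:8](C)C`.

In `C[S:4][O:7][C:8](C)(C)[C:5]#[C:6]c1ccc(C#N)cc1`, S4 carries a methyl group and is bonded to O7. O7 sits on C8, which carries two methyl groups and is joined to the alkyne carbon C5. C5 is triple-bonded to C6, and C6 bears the 4-cyanophenyl ring. The pentafluorophenyl member, `C[S:4][O:7][C:8](C)(C)[C:5]#[C:6]c1c(F)c(F)c(F)c(F)c1F`, is the same molecule with a pentafluorophenyl ring on C6. The varied group sits directly on an atom that gains a bond: C6-S4 forms and C8-O7 breaks in the same step, and the reacting atoms form a ring of five atoms at the transition state.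

The forecaster reasoned that a ring drawing electrons away from C6 would make that carbon more receptive to sulfur and would lower the barrier. It thought that inductive pull would count for more at C6 than any effect through the pi system of the ring. The forecaster expected five fluorines, two of them ortho to C6, to pull harder at the point of attachment than a single para cyano group. It concluded that the pentafluorophenyl member would have the lower barrier, and it guessed the size of the gap.

Unless something else is named, barriers are counted from the minimum at the reactant end of the path and given in electronic energy, in the gas phase, at ωB97M-V/def2-TZVP//B3LYP-D3(BJ)/def2-SVP. On the ranking of the two members: the blind forecast that the pentafluorophenyl member would have the lower barrier does not hold: the barrier in electronic energy above the minimum at the reactant end of the path at ωB97M-V/def2-TZVP//B3LYP-D3(BJ)/def2-SVP in the gas phase for the pentafluorophenyl member, 23.1 kcal/mol, is higher than that for the 4-cyanophenyl member, 21.2 kcal/mol. The blind forecast of 1.5 kcal/mol for the gap by which the pentafluorophenyl member would lie below the other, both barriers taken in electronic energy above the minimum at the reactant end of the path at ωB97M-V/def2-TZVP//B3LYP-D3(BJ)/def2-SVP in the gas phase, came out 3.4 kcal/mol too large. In the calculation, the barrier in electronic energy above the minimum at the reactant end of the path at ωB97M-V/def2-TZVP//B3LYP-D3(BJ)/def2-SVP in the gas phase of the 4-cyanophenyl member lies 1.9 kcal/mol below that of the pentafluorophenyl member.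

The changed ring stands on C6. The bond to ask about next is C6-S4, then C8-O7. Charges are IAO charges and bond orders are Wiberg bond orders in the IAO basis, at B3LYP-D3(BJ)/def2-SVP. Set side by side, the two members are about the same in the share of its change in bond order that C6-S4 has made, the share of its change in bond order that C8-O7 has made, the charge on C6, the charge on C8, the charge on O7 and the charge on S4, all at the transition state. Along the path, the transition state is central in both members.

The step ends in the allene `CC(C)=C=C(c1ccc(C#N)cc1)[S@](C)=O` for the 4-cyanophenyl member and `CC(C)=C=C(c1c(F)c(F)c(F)c(F)c1F)[S@@](C)=O` for the pentafluorophenyl member. For these two ends of the path, the reaction energy in electronic energy between the minima at the two ends of the path at ωB97M-V/def2-TZVP//B3LYP-D3(BJ)/def2-SVP in the gas phase for the 4-cyanophenyl member, -0.6 kcal/mol, is lower than that for the pentafluorophenyl member, 0.5 kcal/mol.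

A second set of energies closes the comparison: the calculation has a barrier of 18.3 kcal/mol in electronic energy above the minimum at the reactant end of the path at B3LYP-D3(BJ)/def2-SVP in the gas phase for the 4-cyanophenyl member. Beside it stands a barrier of 19.7 kcal/mol in electronic energy above the minimum at the reactant end of the path at B3LYP-D3(BJ)/def2-SVP in the gas phase for the pentafluorophenyl member.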